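`C[C:4](C)=[C:8](N)[CH:1]=[C:9](N)N`

Which bonds have to be made and broken among C9, C4, C8 and C1? You find them in the reaction as drawn, `C[C:4](C)=[C:8](N)[CH:1]=[C:9](N)N>>C[C:4]1(C)[C:8](N)=[CH:1][C:9]1(N)N`. The bonds that change in this step: a carbon-carbon bond forms, a carbon-carbon single bond becomes a double bond and two carbon-carbon double bonds become single bonds; the members of its class, steps that start from one molecule, drawn from a public data set and recomputed here, share this pattern. Of a structure only the changing bonds, and which of them have an atom in common, decide on membership; 10 non-hydrogen atoms is the largest member's size.

Start with the new bond: C9-C4 forms, between the two ends of a chain of four carbons. What happens to the bonds in between? C8-C4 drops to a single bond, C8-C1 rises to a double bond, and C9-C1 drops to a single bond.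

Now, what sits on those atoms in the reactant, `C[C:4](C)=[C:8](N)[CH:1]=[C:9](N)N`? It is an open-chain diene. C4 carries two methyl groups, C8 one amino group, C1 one hydrogen and C9 two amino groups. You can see that each end of the diene carries two groups and no hydrogen.

And what is the product, `C[C:4]1(C)[C:8](N)=[CH:1][C:9]1(N)N`? It is a cyclobutene, a four-membered carbon ring closed by the new bond. Its ring double bond joins C8, with the amino group, to C1, with the hydrogen. C4 is now a ring carbon bearing two methyl groups, bonded directly to C9, a ring carbon bearing two amino groups.

Barriers from the minimum at the reactant end of the path, in electronic energy, in the gas phase, on geometries optimised at B3LYP-D3(BJ)/def2-SVP. From B3LYP/def2-SVP to B3LYP-D3(BJ)/def2-SVP this step's barrier goes from 40.8 kcal/mol to 39.4 kcal/mol: by -1.4 kcal/mol. Among the 388 steps of its class computed alike the median move is -0.5 kcal/mol; between -1.2 kcal/mol and +0.1 kcal/mol lie eight of ten: this step lies under the lower end of that span. The class's median move is small, -0.5 kcal/mol, so it is the allowance that counts; the barrier at B3LYP-D3(BJ)/def2-SVP of a next step computed alike is estimated by its barrier at B3LYP/def2-SVP with the class's median added, give or take 0.7 kcal/mol: it held in eight of ten or more of these steps. If nothing is added, this step's barrier at B3LYP/def2-SVP is 1.4 kcal/mol off the one at B3LYP-D3(BJ)/def2-SVP; with the median added the sum reads 40.3 kcal/mol and misses by 0.9 kcal/mol: outside the allowance. This step is itself among the 388 steps counted.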